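`C=[CH:5]C.[H]/[N:3]=[CH:9]/[CH:2]=[C:4]=[O:6]`

The bonds to be made are C4-C5 and N3-H5, the bond to be broken is C5-H5, and the reaction as drawn is `C=[CH:5]C.[H]/[N:3]=[CH:9]/[CH:2]=[C:4]=[O:6]>>C=[C:5](C)[C:4](=[O:6])/[CH:2]=[CH:9]\[NH2:3]`. The bonds that change in this step: a carbon-carbon bond forms, a hydrogen-nitrogen bond forms, a carbon-hydrogen bond breaks, a carbon-carbon single bond becomes a double bond, a carbon-carbon double bond becomes a single bond and a carbon-nitrogen double bond becomes a single bond; the members of its class, steps that start from two molecules, drawn from a public data set and recomputed here, share this pattern. Membership goes by the changing bonds and by which of them share an atom, not by what else the molecules bear; the largest member has 9 non-hydrogen atoms. One molecule is propene: C5 is its central carbon, and it bears H5, a methyl group and a double bond to a methylene end. The other molecule is a ketene with an imine at the far end of its chain: C4 is double-bonded to O6 and to C2, C2 bears one hydrogen and is singly bonded to C9, C9 bears one hydrogen and is double-bonded to N3, and N3 bears one hydrogen of its own. Along this chain, N3-C9 drops to a single bond, C2-C9 rises to a double bond and C4-C2 drops to a single bond. At the saddle point six of the seven named atoms, C4, C2, C9, N3, H5 and C5, form a ring, and O6 lies outside it. In the product, C4 is a ketone carbon between C5 and C2, C5 bears C4 in place of H5, and N3 is an amino nitrogen on C9 that bears the former H5 as its second hydrogen. The two barriers told here count from the separated molecules; in this class two molecules meet at the saddle point; all at B3LYP-D3(BJ)/def2-SVP in the gas phase, the geometries and harmonic frequencies too. Zero-point energy is what a molecule's vibrations keep at absolute zero; a barrier takes in its change from starting point to saddle point. A correction of -1.0 kcal/mol leads from this step's barrier of 21.9 kcal/mol in electronic energy to 20.9 kcal/mol with zero-point energy. In the 48 steps counted for this class the median correction is -1.2 kcal/mol, four in five from -2.0 kcal/mol to -0.3 kcal/mol; this step's correction lies inside that range. With only the electronic barrier of a further step in hand: take off 1.2 kcal/mol, keep 0.9 kcal/mol as margin; at least four of five counted steps lay inside. What the median correction gives here, 20.7 kcal/mol, misses the computed 20.9 kcal/mol by 0.2 kcal/mol: inside the margin. With the geometries unchanged, a better level, ωB97M-V/def2-TZVP, gives this step an electronic barrier of 32.4 kcal/mol.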